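Student: Which bonds have to be made and broken in `C=[C:2]1[C-:3](C)[C@H:1](C)[N@H+:6]1N>>C=[C:2](/[C:3](C)=[CH:1]\C)[NH:6]N`, with N6-C1 and C3-C1 in view, and how far is the barrier of such a step corrected?

Tutor: A carbon-nitrogen bond breaks and a carbon-carbon single bond becomes a double bond: this pattern the step shares with the other members of its class, steps that start from one molecule, all from a public data set, all recomputed at one level. The class takes in which changing bonds share an atom and leaves out all else in a structure; in size the members go up to 10 non-hydrogen atoms.

Let us take the labels one at a time. The bond that breaks is N6-C1, and C3-C1 rises to a double bond. No bond forms between atoms that were apart in the reactant.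

Now read the reactant from its ring. It is a four-membered ring of N6, C1, C3 and C2, and it carries two formal charges, a positive one on N6 and a negative one on C3, which leaves the molecule neutral overall. Outside the ring, N6 bears one hydrogen and an amino group. C1 bears one hydrogen and a methyl group, C3 bears a methyl group, and C2 bears a methylene group through a double bond.

The product is an open-chain diene with no formal charges. What is new in it is the double bond C3-C1, which leaves C1 with its hydrogen and its methyl group and no bond to nitrogen. N6 now has C2 as its one carbon neighbour.

Both barriers count from the minimum at the reactant end of the path, at B3LYP-D3(BJ)/def2-SVP in the gas phase, with geometries and harmonic frequencies of that level; in this class one molecule passes through the saddle point. Vibrations keep half a quantum each even at absolute zero: the zero-point energy; its change on the way to the saddle point goes into the barrier. This step's barrier goes from 13.1 kcal/mol in electronic energy to 12.0 kcal/mol with zero-point energy: by -1.1 kcal/mol. Over 74 counted steps of the class: a median correction of -1.1 kcal/mol, -1.4 kcal/mol to -0.7 kcal/mol for four in five; this step's correction lies inside that range. The rule to carry over: electronic barrier less 1.1 kcal/mol gives the barrier with zero-point energy, within 0.4 kcal/mol for at least four in five counted steps. Checked on this step itself: 12.0 kcal/mol from the rule, 12.0 kcal/mol from the calculation, a distance of 0.0 kcal/mol, inside the margin.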